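Which bonds are new and which are gone in the step `[BH3-:9][NH3+:5].CCC[N:8]=[C:4](C)C>>[BH2:9][NH2:5].CCC[NH:8][CH:4](C)C`?

As drawn, from left to right, this step is a transfer of two hydrogens from an amine borane to an imine.

In the amine borane `[BH3-:9][NH3+:5]`, B9 carries three hydrogens, H9 among them, and N5 carries three, H5 among them; B9 is joined to N5, with a formal negative charge on B9 and a formal positive charge on N5. In the imine `CCC[N:8]=[C:4](C)C`, N8 bears a propyl group and a double bond to C4, and C4 bears two methyl groups. The right side also holds two molecules. In `[BH2:9][NH2:5]`, B9 and N5 each carry two hydrogens, and neither atom has a formal charge. In the amine `CCC[NH:8][CH:4](C)C`, N8 bears the propyl group and the former H5, while C4 bears the two methyl groups and the former H9. The new bonds are H5-N8 and H9-C4. H5-N5 and B9-H9 are gone. C4-N8 drops to a single bond.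

Only the level of the energy changes: the geometries are those of B3LYP-D3(BJ)/def2-SVP; the comparison is of electronic energies in the gas phase; by reaction energy is meant the difference between the separate, relaxed molecules of the two sides. The reaction energy of this step is -26.0 kcal/mol at B3LYP-D3(BJ)/def2-SVP, -25.2 kcal/mol at B3LYP-D3(BJ)/def2-TZVP: the reaction energy shifts by +0.8 kcal/mol. For this class (127 counted steps), the shift has a median of +1.1 kcal/mol, eight of ten from +0.5 kcal/mol to +1.8 kcal/mol; among those counted, this step lies inside that span. Given a further step of the class, the class's rule gives its reaction energy at B3LYP-D3(BJ)/def2-TZVP as the one at B3LYP-D3(BJ)/def2-SVP plus 1.1 kcal/mol, with a margin of 0.7 kcal/mol, as far as that span reaches from the median; that margin is on the change of level alone. This step by the rule: -26.0 kcal/mol plus 1.1 kcal/mol comes to -24.9 kcal/mol, where B3LYP-D3(BJ)/def2-TZVP gives -25.2 kcal/mol, a gap of 0.3 kcal/mol, inside the margin.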